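`Fc1c(F)c(F)c([C:5](/[CH:4]=[CH:9]\[CH3:3])=[O:8])c(F)c1F`

I start with what is drawn. C5 is a carbonyl carbon: it carries O8 and a pentafluorophenyl ring. C5 also carries C4. C4 is double-bonded to C9. C9 carries a methyl group, C3, and H3 is one of its hydrogens. C3 and C5 stand cis across the C9-C4 double bond.

Here is the step: `Fc1c(F)c(F)c([C:5](/[CH:4]=[CH:9]\[CH3:3])=[O:8])c(F)c1F>>Fc1c(F)c(F)c(/[C:5](=[CH:4]/[CH:9]=[CH2:3])[OH:8])c(F)c1F`.

As drawn, from left to right, this step is a [1,5] sigmatropic shift of hydrogen from a methyl group, cis to the carbonyl group, to the oxygen of an enone or enal, giving a dienol.

I list the changes. H3-C3 breaks. H3-O8 forms. C9-C4 drops to a single bond, and C5-O8 drops to a single bond. C3-C9 rises to a double bond, and C4-C5 rises to a double bond.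

What would one expect from the structures alone? One would expect the electrons to shift around the chain in a cycle, with H3 bridging C3 and O8. The forecaster reasoned that such a shift would be concerted and run in a single stage. The forecaster reasoned that H3-C3 and H3-O8 would change in step, with neither leading. The forecaster concluded that the transition state would be central because H3 would be shared equally at the saddle point. The forecaster judged the methyl carbon-hydrogen bond to be unactivated apart from allylic weakening. It expected an uphill process and a barrier set by the bond reorganization.

I walk the path now. The level is B3LYP-D3(BJ)/def2-SVP in the gas phase, the energies are given in electronic energy and a barrier is counted from the minimum at the reactant end of the path, unless something else is named. The bond orders are of Wiberg's kind, in the IAO basis and the charges are IAO charges.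

I look at H3, C3 and O8 near the start. 6% into the stretch of the path in which the bonds change, the electronic energy at B3LYP-D3(BJ)/def2-SVP in the gas phase stands at 9.6 kcal/mol above the minimum at the reactant end of the path; H3-O8 is 1.78 Å long (bond order 0.06), H3-C3 is 1.10 Å long (0.87).

Where does the transition state lie? The transition state lies at 41% of the stretch of the path in which the bonds change. The blind forecast that the transition state would be central holds: at the transition state the two forming and breaking bonds stand, on average, at 53% of their change in bond order; under 40% counts as early and over 60% as late, so it is central; the per cent of the stretch measures something else, the place on the way.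

How do the two bonds to H3 stand against each other there? At the transition state, H3-C3 and H3-O8 are about equally far along. Bond by bond, H3-O8 is half changed at 41% of the stretch of the path in which the bonds change, and H3-C3 is half changed at 39% of that stretch. On the sequence: the blind forecast that the two bonds would change together along the path is left without a verdict here.

How high is the climb to that point? The calculation gives a barrier of 31.1 kcal/mol at ωB97M-V/def2-TZVP//B3LYP-D3(BJ)/def2-SVP in the gas phase, in electronic energy, above the minimum at the reactant end of the path. Beside it stands a barrier of 27.6 kcal/mol at B3LYP-D3(BJ)/def2-SVP in the gas phase, in electronic energy, above the minimum at the reactant end of the path. The blind forecast of 38.0 kcal/mol for the barrier in electronic energy above the minimum at the reactant end of the path at B3LYP-D3(BJ)/def2-SVP in the gas phase turned out 10.4 kcal/mol too high.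

Back to H3, C3 and O8. 50% into the stretch of the path in which the bonds change, the electronic energy at B3LYP-D3(BJ)/def2-SVP in the gas phase stands at 24.9 kcal/mol above the minimum at the reactant end of the path; H3-O8 is 1.11 Å long (bond order 0.58), H3-C3 is 1.52 Å long (0.26).

At 50% of that stretch the path is not yet at its end: the energy there lies 15.1 kcal/mol above the minimum at the product end of the path. The calculation finds a reaction energy of 9.8 kcal/mol at B3LYP-D3(BJ)/def2-SVP in the gas phase, in electronic energy, between the minima at the two ends of the path.

The blind forecast that the path would run in one stage holds: the path has a single stage.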